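The ring of atoms in which the bonds change is drawn from the two molecules of `CC(=O)[C:9](C)=[N+:1]=[N-:8].Br[C:7]#[CH:6]>>CC(=O)[C@:9]1(C)[N:1]=[N:8][CH:6]=[C:7]1Br`: at the saddle point it has five members, C9, N1, N8, C6 and C7. As drawn, from left to right, this step is a 1,3-dipolar cycloaddition of a diazo compound to an alkyne.

The diazo compound is `CC(=O)[C:9](C)=[N+:1]=[N-:8]`. Its carbon C9 carries a methyl group and an acetyl group, and a double bond joins it to the central nitrogen N1, which bears a formal positive charge. N1 is doubly bonded in turn to the terminal nitrogen N8, which bears a formal negative charge. The alkyne is bromoacetylene, `Br[C:7]#[CH:6]`: C7 carries the bromine atom, C6 carries the hydrogen atom, and a triple bond joins the two carbons.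

Two bonds form. C9-C7 joins the substituted carbon of the diazo compound to the bromine-bearing carbon of the alkyne, and N8-C6 joins the terminal nitrogen to the hydrogen-bearing carbon. C9-N1 drops to a single bond, and C7-C6 drops from a triple bond to a double bond. The carbon-oxygen double bond of the acetyl group is drawn alike on both sides of the arrow.

The product, `CC(=O)[C@:9]1(C)[N:1]=[N:8][CH:6]=[C:7]1Br`, holds a new five-membered ring in which both formal charges are gone. C9 is now a saturated ring carbon with a defined configuration, bearing the methyl and acetyl groups, while C7 bears the bromine atom and C6 the hydrogen atom across the ring's carbon-carbon double bond; N1 and N8 are joined by a double bond.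

B3LYP-D3(BJ)/def2-SVP, gas phase, for energies, geometries and harmonic frequencies alike; in this class two molecules meet at the saddle point, and both barriers count from the separated molecules. Vibrations keep half a quantum each even at absolute zero: the zero-point energy; its change on the way to the saddle point goes into the barrier. 12.2 kcal/mol in electronic energy, 12.8 kcal/mol with zero-point energy: a correction of +0.6 kcal/mol. In the 227 reactions counted for this class the median correction is +0.8 kcal/mol, four in five from +0.5 kcal/mol to +1.2 kcal/mol. Adding 0.8 kcal/mol to the electronic barrier of each of these reactions gave the one with zero-point energy to within 0.4 kcal/mol in at least four cases in five: the margin to keep. For this reaction the sum is 13.0 kcal/mol, the computed barrier 12.8 kcal/mol: a gap of 0.2 kcal/mol, inside the margin.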